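`[CuH:4]<-1<-2(<-[P](c3c([P:1]1(C)C)cccc3)(C)C)<-[CH:3]([C@@H](n1ccnc1)c1ccc(cc1)-c1ccc(cc1)F)=[CH2:2]2`

On either side of this step the carbon attached to C3 keeps its imidazole ring, joined through nitrogen, together with its fluorinated biphenyl group, and the chelate ring around Cu4 stays shut, with its benzene backbone and its methyl groups on phosphorus. The whole change is written here: `[CuH:4]<-1<-2(<-[P](c3c([P:1]1(C)C)cccc3)(C)C)<-[CH:3]([C@@H](n1ccnc1)c1ccc(cc1)-c1ccc(cc1)F)=[CH2:2]2>>[Cu:4]<-1([C@H:3]([CH3:2])[C@H](c2ccc(-c3ccc(F)cc3)cc2)n2ccnc2)<-[P:1](c2ccccc2[P]1(C)C)(C)C`. Arrows in the drawing mark atoms through which ligands lend electrons to the metal, and neighbouring carbons with arrows are held side-on as one unit. In the starting complex Cu4 carries bis(dimethylphosphino)benzene, and beside this chelate the same copper holds the hydrogen H4 and the alkene of C3 and C2, where C2 is the terminal methylene and C3 carries the substituted carbon. What happens here is the shift of a hydride from copper to the end carbon of a bound alkene. In the drawing C2-H4 forms while Cu4-H4 and Cu4-C2 break, and C3 stays attached to Cu4, which turns the alkene into an alkyl group ending in a methyl group at C2. Both energies and geometries were obtained with the neural network potential OrbMol v2; OrbMol v2 aims to copy ωB97M-V/def2-TZVPD, and a small network taught at that level on like steps corrected geometries and energies alike.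

The drawing leaves several matters open. Can the alkene add the other way round? The direction of addition was set by the drawing and not found by the calculation, and the direction with Cu4 on C2 is not told here. Does H4 have a rival target elsewhere in the molecule, perhaps the imidazole ring? Whether the hydride would take another group of the molecule first was not examined. What comes before and after this step? The remaining steps of the cycle were left out. Which spin state applies to copper here? All three points were computed with paired spins, as a singlet.

The shape comes next. How far has H4 travelled when the crossing is reached? Before the step Cu4-H4 is 1.58 Å, at the transition state 1.60 Å, and at the transition state C2-H4 is 1.67 Å, after the step 1.10 Å. What becomes of the contact between the metal and the end carbon? At the transition state Cu4-C2 measures 2.09 Å; it is 2.11 Å before the step and 3.03 Å after the step. Does the alkene give up its double bond early? C3-C2 stands at 1.42 Å at the saddle, against 1.37 Å before the step and 1.53 Å after the step. How does the finished alkyl group sit on the metal? Cu4-C3 is 2.01 Å after the step. And what does the chelate do along the way? At the transition state Cu4-P1 is 2.26 Å, after the step 2.29 Å.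

What, finally, does the crossing cost? The zero is the starting form, with gas-phase electronic energy. The step carries a barrier of 9.3 kcal/mol. The path started from one initial conformer. Counted from the start, the final form is 17.6 kcal/mol lower, which leaves 26.9 kcal/mol for the reverse step. The electronic energies hold no zero-point energy, and a hydrogen moves in this step.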